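`C[C:6]1=[CH:3][CH:1]=[CH:9]C1.NC(=O)[CH:2]=[CH2:5]`

Six atoms make up the ring of reacting atoms at the saddle point: C6, C3, C1 and C9 from the diene `CC1=CC=CC1`, C2 and C5 from the alkene `C=CC(N)=O`. With labels the whole step is `C[C:6]1=[CH:3][CH:1]=[CH:9]C1.NC(=O)[CH:2]=[CH2:5]>>C[C@:6]12C[C@H:9]([CH:1]=[CH:3]1)[C@H:2](C(N)=O)[CH2:5]2`. Reading it off the drawings: C6-C5 forms and C9-C2 forms, which ties the two molecules into the bicyclic product `C[C@@:6]12[CH:3]=[CH:1][C@@H:9](C1)[C@H:2](C(N)=O)[CH2:5]2`. Inside the diene, C6-C3 drops to a single bond and C1-C9 drops to a single bond, while C3-C1 rises to a double bond. In the alkene, C5-C2 drops to a single bond. C6 carries the methyl group and C2 carries the amide group; C5 is the methylene end. The diene reacts s-cis, held that way by its own five-membered ring, and the saddle point located here is the endo one.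

Note to self on how the energies were obtained. The saddle point and the minima on both sides were optimised at B3LYP-D3(BJ)/def2-SVP, and all other levels are single points on those structures. Convention for everything below: unless something else is named, an energy here is an electronic energy at B3LYP-D3(BJ)/def2-SVP in the gas phase, and a barrier is counted from the separated molecules.

How high is the barrier at the geometry's own level, and what does the step give back? For the climb the calculation finds a barrier of 8.2 kcal/mol in electronic energy above the separated molecules at B3LYP-D3(BJ)/def2-SVP in the gas phase. The product side comes with a reaction energy in electronic energy between the separate, relaxed molecules of the two sides at B3LYP-D3(BJ)/def2-SVP in the gas phase that comes to -27.1 kcal/mol.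

What do the other three levels make of the same saddle point? Taking them by name, one after another. The next level yields a barrier of 8.6 kcal/mol in electronic energy above the separated molecules at PBE0-D3(BJ)/def2-TZVP//B3LYP-D3(BJ)/def2-SVP in the gas phase. Against the starting value, in electronic energy in the gas phase, the change from B3LYP-D3(BJ)/def2-SVP to PBE0-D3(BJ)/def2-TZVP//B3LYP-D3(BJ)/def2-SVP moves the barrier, counted from the separated molecules, by 0.3 kcal/mol, which counts as about the same. Its number for the whole step is a reaction energy in electronic energy between the separate, relaxed molecules of the two sides at PBE0-D3(BJ)/def2-TZVP//B3LYP-D3(BJ)/def2-SVP in the gas phase that comes to -31.5 kcal/mol.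

Then the third level, which has a barrier of 12.0 kcal/mol in electronic energy above the separated molecules at ωB97X-D/def2-SVP//B3LYP-D3(BJ)/def2-SVP in the gas phase. Here, in electronic energy in the gas phase, the change from B3LYP-D3(BJ)/def2-SVP to ωB97X-D/def2-SVP//B3LYP-D3(BJ)/def2-SVP raises the barrier, counted from the separated molecules, by 3.7 kcal/mol. Alongside stands a reaction energy in electronic energy between the separate, relaxed molecules of the two sides at ωB97X-D/def2-SVP//B3LYP-D3(BJ)/def2-SVP in the gas phase that comes to -34.2 kcal/mol.

The fourth level comes out with a barrier of 15.5 kcal/mol in electronic energy above the separated molecules at ωB97X-D/def2-TZVP//B3LYP-D3(BJ)/def2-SVP in the gas phase. For the step as a whole it has a reaction energy in electronic energy between the separate, relaxed molecules of the two sides at ωB97X-D/def2-TZVP//B3LYP-D3(BJ)/def2-SVP in the gas phase that comes to -27.9 kcal/mol. As for the shift, in electronic energy in the gas phase, the change from B3LYP-D3(BJ)/def2-SVP to ωB97X-D/def2-TZVP//B3LYP-D3(BJ)/def2-SVP raises the barrier, counted from the separated molecules, by 7.3 kcal/mol.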